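`C[C:5]1(C)[C:4](=O)[O:3][C@@H:2]1c1ccoc1`

What happens to the barrier for losing carbon dioxide from this four-membered ring when the group on C2 is changed from 3-furyl to dimethoxymethyl?

Let us begin with what the drawings show. The 3-furyl member is `C[C:5]1(C)[C:4](=O)[O:3][C@@H:2]1c1ccoc1` and the dimethoxymethyl member is `COC(OC)[C@H:2]1[O:3][C:4](=O)[C:5]1(C)C`. Both have a four-membered ring of C2, O3, C4 and C5. C4 is the carbonyl carbon, bonded to O3 and to C5. C5 carries two methyl groups in both members and is bonded to C2. C2 carries a hydrogen, O3 and the varied group.

Here is the reaction as drawn for the 3-furyl member: `C[C:5]1(C)[C:4](=O)[O:3][C@@H:2]1c1ccoc1>>C[C:5](C)=[CH:2]c1ccoc1.O=[C:4]=[O:3]`. C5-C4 breaks and C2-O3 breaks. C5-C2 rises to a double bond, and O3-C4 rises to a double bond in carbon dioxide. The same bonds change in the dimethoxymethyl member. The change in structure sits directly on a reacting atom. The varied group is attached to C2, the atom that gives up O3 and takes on the double bond to C5.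

From these structures alone the forecaster reasoned that the carbon-oxygen bond would stretch ahead of the carbon-carbon bond. It expected positive charge to build up on C2 as a result. It reasoned that a 3-furyl group would spread this charge into its ring. The forecaster thought that the two oxygens of the dimethoxymethyl group would pull electron density away from C2. It concluded that the 3-furyl member would have the lower barrier, and it guessed how wide the gap would be.

Barriers are counted from the reactant at its lowest located minimum; unless something else is named they are given in electronic energy, in the gas phase, at ωB97M-V/def2-TZVP//B3LYP-D3(BJ)/def2-SVP. Then the order of the two members. The blind forecast that the 3-furyl member would have the lower barrier holds: the barrier in electronic energy above the reactant at its lowest located minimum at ωB97M-V/def2-TZVP//B3LYP-D3(BJ)/def2-SVP in the gas phase for the 3-furyl member, 39.4 kcal/mol, is lower than that for the dimethoxymethyl member, 45.7 kcal/mol. For the difference itself, the barrier in electronic energy above the reactant at its lowest located minimum at ωB97M-V/def2-TZVP//B3LYP-D3(BJ)/def2-SVP in the gas phase of the dimethoxymethyl member lies 6.3 kcal/mol above that of the 3-furyl member. That leaves the size of the gap. The blind forecast of 4.0 kcal/mol for the gap by which the 3-furyl member would lie below the other, both barriers taken in electronic energy above the reactant at its lowest located minimum at ωB97M-V/def2-TZVP//B3LYP-D3(BJ)/def2-SVP in the gas phase, came out 2.3 kcal/mol too small.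

Now each transition state. The varied group stands on C2. The bond to look at now is C2-O3. C2-O3 at the transition state of the dimethoxymethyl member, 2.13 Å, is shorter than that bond at the transition state of the 3-furyl member, 2.24 Å. The other breaking bond is C5-C4. C5-C4 at the transition state of the dimethoxymethyl member, 1.80 Å, is longer than that bond at the transition state of the 3-furyl member, 1.72 Å.

For how far each bond has come, bond orders are Wiberg bond orders in the IAO basis, at B3LYP-D3(BJ)/def2-SVP. The mean share of their change in bond order that the two breaking bonds have made at the transition state of the 3-furyl member, 57%, and that at the transition state of the dimethoxymethyl member, 60%, are about the same. Inside each member the two bonds can be compared: C2-O3 is further along than C5-C4 at the transition state of the 3-furyl member, and C2-O3 is further along than C5-C4 at the transition state of the dimethoxymethyl member. How evenly do the two bonds change? The synchronicity at the transition state of the 3-furyl member, 0.56, is smaller than that at the transition state of the dimethoxymethyl member, 0.72. For the place on the path, the transition state is central in both members. Where the step ends, the reaction energy in electronic energy between the separate, relaxed molecules of the two sides at ωB97M-V/def2-TZVP//B3LYP-D3(BJ)/def2-SVP in the gas phase for the dimethoxymethyl member, -6.5 kcal/mol, is higher than that for the 3-furyl member, -9.3 kcal/mol.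

Does the C2-O3 distance at the transition state go along with the barrier in this pair?

In this pair the lower barrier in electronic energy above the reactant at its lowest located minimum at ωB97M-V/def2-TZVP//B3LYP-D3(BJ)/def2-SVP in the gas phase goes with the longer C2-O3 distance at the transition state.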